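Bonds to make in `Br[C:9]#[N+:6][O-:2].C/[CH:4]=[N:8]/c1ccccc1>>C[C@@H:4]1[O:2][N:6]=[C:9](Br)[N:8]1c1ccccc1`: C9-N8 and O2-C4. As drawn, from left to right, this step is a 1,3-dipolar cycloaddition of a nitrile oxide to an imine. Notes on the partners. The nitrile oxide `[O-:2][N+:6]#[C:9]Br` is a three-atom chain: C9 carries the bromine and is triple-bonded to N6, N6 has the formal plus charge, and the end atom O2 has the formal minus. The imine `C/[CH:4]=[N:8]/c1ccccc1` has C4 double-bonded to N8; C4 carries a methyl group and one hydrogen, N8 a phenyl group. Pairing to remember: the bromine-bearing carbon of the chain goes to the imine nitrogen, and the oxygen end goes to the methyl-bearing imine carbon. C9-N6 drops to a double bond. N8-C4 drops to a single bond. New in the product `C[C@@H:4]1[O:2][N:6]=[C:9](Br)[N:8]1c1ccccc1`: a five-membered ring with no formal charges. C4 now bears methyl, hydrogen, O2 and N8, and is a stereocentre as drawn; C9 bears bromine, N8 and the double-bonded N6; N8 bears phenyl, C4 and C9. Geometries from B3LYP-D3(BJ)/def2-SVP; on them electronic energies in the gas phase, barriers from the separated molecules. +4.3 kcal/mol: by so much this step's barrier moves from B3LYP-D3(BJ)/def2-SVP, 2.9 kcal/mol, to ωB97M-V/def2-TZVP, 7.2 kcal/mol. In its class, 72 steps computed alike, the same change comes to +4.3 kcal/mol in the median and to between +3.4 kcal/mol and +5.4 kcal/mol in eight of ten: this step lies inside that span. The barrier at ωB97M-V/def2-TZVP of a next step computed alike is estimated by its barrier at B3LYP-D3(BJ)/def2-SVP with the class's median added, give or take 1.1 kcal/mol: of the steps counted, eight of ten or more bear that out. Left as it stands, this step's 2.9 kcal/mol at B3LYP-D3(BJ)/def2-SVP lies 4.3 kcal/mol from its barrier at ωB97M-V/def2-TZVP; the class's median added gives a sum of 7.2 kcal/mol, 0.0 kcal/mol away: within the allowance. The 72 steps counted include this step.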